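Two new carbon-carbon bonds have to be made when the diene `CC(=O)O/[CH:6]=[CH:1]/[CH:3]=[CH2:4]` meets the second molecule, `N#C[C:7](C#N)=[CH2:5]`. The diene offers its two chain ends: C4, a methylene end, and C6, the carbon that carries the ester group. The second molecule offers C5, its methylene end, and C7, the carbon that bears both cyano groups. These four atoms can pair in two ways, and nothing in the drawings alone settles which pairing needs what energy.

On the ortho path, C4-C5 and C6-C7 form: `CC(=O)O/[CH:6]=[CH:1]/[CH:3]=[CH2:4].N#C[C:7](C#N)=[CH2:5]>>CC(=O)O[C@@H:6]1[CH:1]=[CH:3][CH2:4][CH2:5][C:7]1(C#N)C#N`. On the meta path, C4-C7 and C6-C5 form: `CC(=O)O/[CH:6]=[CH:1]/[CH:3]=[CH2:4].N#C[C:7](C#N)=[CH2:5]>>CC(=O)O[C@@H:6]1[CH:1]=[CH:3][CH2:4][C:7](C#N)(C#N)[CH2:5]1`. In both products C3-C1 rises to a double bond, C4-C3 drops to a single bond, C1-C6 drops to a single bond, and C5-C7 drops to a single bond. Both products hold a ring of six atoms. The difference lies in the ring: in the ortho product C6 is bonded directly to C7, and in the meta product C5 stands between them.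

Three things have to be known, and none can be read from the drawings. How far has each new bond come at each transition state? How high is each barrier? And what differs between the two transition states, atom by atom?

A sceptic wants the terms fixed at the outset: bond orders are Wiberg bond orders in the IAO basis and charges are IAO charges, at B3LYP-D3(BJ)/def2-SVP. In both paths the reacting atoms of the transition state form a ring of six atoms. Do the two new bonds arrive evenly there?

Take the ortho path. Its saddle point shows 2.03 Å for C4-C5 and 2.75 Å for C6-C7 at the ortho transition state. C4-C5 is further along than C6-C7 at the ortho transition state.

Does the other pairing give an even picture? The meta saddle point has 2.48 Å for C4-C7 and 2.04 Å for C6-C5 at the meta transition state. At the meta transition state, C6-C5 is further along than C4-C7.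

And where do these saddle points stand on the way from the separate molecules to the ring? In the calculation, the transition state is early in both paths.

Only now can energies be asked for, and their terms need stating too. Here the level is ωB97M-V/def2-TZVP//B3LYP-D3(BJ)/def2-SVP in the gas phase, energies are told in electronic energy and a barrier is measured from the separated molecules, save where something else is named.

How high is each barrier, then? In the calculation, going from the meta path to the ortho path lowers the barrier in electronic energy above the separated molecules at ωB97M-V/def2-TZVP//B3LYP-D3(BJ)/def2-SVP in the gas phase by 3.2 kcal/mol, from 13.9 kcal/mol to 10.7 kcal/mol. On that evidence, the ortho path is favoured over the meta path, of the paths computed.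

Could the two products themselves carry a gap? For the two sides of each reaction, the computed comparison is this pair: the reaction energy in electronic energy between the separate, relaxed molecules of the two sides at ωB97M-V/def2-TZVP//B3LYP-D3(BJ)/def2-SVP in the gas phase on the meta path, -46.4 kcal/mol, and that on the ortho path, -45.9 kcal/mol, are about the same.

That leaves the transition states, one atom at a time. Start with C4, the methylene end of the diene, present in both new rings. As computed, the charge on C4 at the ortho transition state, -0.27 e, is more negative than that at the meta transition state, -0.23 e.

Does the barrier go with the charge on C4 at the transition state?

In this pair the lower barrier in electronic energy above the separated molecules at ωB97M-V/def2-TZVP//B3LYP-D3(BJ)/def2-SVP in the gas phase goes with the more negative charge on C4 at the transition state.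

The other chain end of the diene is C6, the carbon with the ester group. Here the computed comparison is that the charge on C6 at the meta transition state, 0.08 e, is more negative than that at the ortho transition state, 0.13 e.

What of the two atoms of the second molecule? The ortho saddle point carries a charge of -0.21 e on C5 at the ortho transition state and a charge of -0.14 e on C7. The meta saddle point carries a charge of -0.24 e on C5 at the meta transition state and a charge of -0.10 e on C7.

One check remains for a sceptic: what do the barriers look like at the level used for the geometries? There the calculation has it that the barrier in electronic energy above the separated molecules at B3LYP-D3(BJ)/def2-SVP in the gas phase on the meta path, 7.8 kcal/mol, is higher than that on the ortho path, 3.2 kcal/mol.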